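The question is which bonds change in `N#C[C:4]1(C#N)[CH2:8][N:1]1c1ccc(C=O)cc1>>N#C[C-:4](C#N)[N+:1](c1ccc(C=O)cc1)=[CH2:8]` and how large the barrier of that step is. The two bonds that change are C4-C8, which breaks, and N1-C8, which rises to a double bond. The step drawn here, read from left to right, is a ring opening of an aziridine to an azomethine ylide. The reactant holds a three-membered ring of one nitrogen and two carbons, and it carries no formal charge. Within that ring, C4 is the carbon with two cyano groups and no hydrogen, and its remaining two bonds run to N1 and C8. C8 is a methylene carbon with two hydrogens, linked to C4 and N1. N1 has three neighbours: C4, C8 and a benzene ring. That benzene ring bears a formyl group para to N1. The formyl group and the two cyano groups lie outside the three-membered ring, and their drawn bonds are the same on both sides of the arrow. No hydrogen changes its atom. The bond from the ring nitrogen to the dicyano carbon stays in place, drawn single on both sides. What is new in the product is an open chain of three heavy atoms with N1 in the middle: C8 is now a terminal methylene bound by a double bond to N1, N1 bears a formal positive charge and keeps its benzene ring, and C4 bears a formal negative charge and keeps both cyano groups. On geometries from B3LYP-D3(BJ)/def2-SVP throughout: electronic energies in the gas phase, with barriers from the reactant at its lowest located minimum. This step's barrier is 24.8 kcal/mol at B3LYP-D3(BJ)/def2-SVP and 25.4 kcal/mol at B3LYP-D3(BJ)/def2-TZVP: it moves by +0.6 kcal/mol. Its class, 57 steps computed alike, has a median of +0.6 kcal/mol for that change, with eight of ten from 0.0 kcal/mol to +0.6 kcal/mol: this step lies at the upper edge of that span. Add the class's median to a barrier at B3LYP-D3(BJ)/def2-SVP: in eight of ten or more of these steps the sum lay within 0.6 kcal/mol of the barrier at B3LYP-D3(BJ)/def2-TZVP; on a next step of the class allow for as much. For this step the sum is 25.4 kcal/mol and the barrier at B3LYP-D3(BJ)/def2-TZVP 25.4 kcal/mol: 0.0 kcal/mol apart, within the allowance. On the same geometries the more reliable ωB97M-V/def2-TZVP gives this step a barrier of 33.1 kcal/mol.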